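What changes in this step, bond by bond, and what margin should I keep on a figure quoted for it?

Start with the groups at the reacting atoms in the step as drawn, `Fc1cccc([C:8]#[N+:4][O-:5])c1.FC(F)(F)[C:6]#[CH:7]>>Fc1cccc(-[c:8]2[n:4][o:5][c:6](C(F)(F)F)[cH:7]2)c1`. C8 carries a phenyl ring, and that ring bears one fluorine in the meta position relative to C8. C6 of the alkyne carries a trifluoromethyl group, and C7, at the other end of the triple bond, carries one hydrogen. The step drawn here, read from left to right, is a 1,3-dipolar cycloaddition of a nitrile oxide to an alkyne.

Take the nitrile oxide now. Its reacting part is a chain of three atoms, C8, N4 and O5, with a triple bond between C8 and N4 and a single bond between N4 and O5. The drawing puts a formal positive charge on N4 and a formal negative charge on O5. The alkyne offers its two triple-bonded carbons, C6 and C7. The product is one uncharged molecule, built around a five-membered ring that runs from C8 through N4, O5, C6 and C7 and closes back on C8. Two bonds form. The new bond C8-C7 links the chain's carbon end to the alkyne carbon with the hydrogen, and the new bond O5-C6 links the chain's oxygen end to the alkyne carbon with the trifluoromethyl group. Both triple bonds are gone from the drawing: C8-N4 and C7-C6 each stand in the product as a bond of the ring. The formal charges on N4 and O5 are gone as well, and no atom leaves its partner.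

The two levels differ in how the energy is computed, not in the structures: the geometries are those of B3LYP-D3(BJ)/def2-SVP; reaction energies are differences between the separate, relaxed molecules of the two sides; all energies are electronic energies in the gas phase. At B3LYP-D3(BJ)/def2-SVP this step's reaction energy is -83.5 kcal/mol; at B3LYP-D3(BJ)/def2-TZVP it is -77.1 kcal/mol: a shift of +6.4 kcal/mol. For this class (231 counted steps), the median shift is +6.5 kcal/mol and eight of ten fall between +5.4 kcal/mol and +7.7 kcal/mol; this step, one of those counted, lies inside that span. With a further step of this class in hand, its reaction energy at B3LYP-D3(BJ)/def2-SVP plus 6.5 kcal/mol stands for the one at B3LYP-D3(BJ)/def2-TZVP, usually to within 1.2 kcal/mol, as far as that span reaches from the median; it is the shift's spread that the margin measures: how near either level comes to the true value is another matter. This step by the rule: -83.5 kcal/mol plus 6.5 kcal/mol comes to -77.0 kcal/mol; the calculation at B3LYP-D3(BJ)/def2-TZVP has -77.1 kcal/mol, 0.1 kcal/mol away, inside the margin.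

How often such an estimate holds was counted on some computed cases of the class; for further cases it may hold less often.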